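How high is the barrier for this ring? I turn to the drawing.

`CSc1nc(CCO)[cH:8][c:5]([N:4]2[CH2:2][CH2:3][N:7]([C:6](=O)[CH3:10])[CH2:1][CH2:9]2)n1`

The motion is a piperazine ring leaving its chair. I walk the ring: N4, C2, C3, N7, C1, C9, and back to N4. The moving atoms C9-C1-N7-C3-C2-N4 are that whole ring. N4 carries the pyrimidine at C5, with C8 next along the aromatic ring. N7 carries the acetyl group through C6, and C10 is its methyl. A methylthio group and a hydroxyethyl chain hang on the far side of the pyrimidine. We ran OrbMol v2, a neural network potential.

First I forecast from the picture alone. I see both ring nitrogens flattened: N7 gives its lone pair to the carbonyl, and N4 gives its own to the electron-poor pyrimidine, though N4 stays a touch more pyramidal. Flat nitrogens already hold the ring partly away from an ideal chair and their torsions are cheap, so I think leaving the chair costs somewhat less than in a simple cyclohexane. The ethylene segments C1-C9 and C2-C3 must still pass through eclipsed arrangements, and I let that set most of the barrier. The acetyl methyl and oxygen press on the neighbouring methylenes, and the aryl ring does the same through C8 and its ring nitrogen. Twisted forms relieve part of that strain, yet twisting N4 may weaken its conjugation and give some of the gain back. The thioether and hydroxyethyl groups seem too remote to count, and I settle on a barrier of middling height with a twist-boat clearly above the chair.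

Now I read the calculation. The two minima are a chair and a boat-like form. The measure is electronic energy in the gas phase, the zero the start. I write down a climb of 5.4 kcal/mol to the saddle point. Only one starting conformer was followed. The guess for the barrier, 10.0 kcal/mol, lay 4.6 kcal/mol too high. Counted from the start, the final form is 1.1 kcal/mol higher. The guess for end minus start, 4.5 kcal/mol, lay 3.4 kcal/mol too high. I note 4.3 kcal/mol for the reverse step. In the chair the angle sum at N4 is about 355°, at the top 360°, in the boat-like form about 360°. At the top the departure from flat about C5-N4 comes to about 0°. The potential's model is ωB97M-V/def2-TZVPD. At the top the departure from flat about N7-C6 comes to about 20°. Other ways out of this chair, and the other chair, were not computed.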